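In the reaction `CC(=O)[CH:9]=[N+:4]=[N-:6].COB(OC)[C:8]#[CH:3]>>COB(OC)[C:8]1=[CH:3][C@@H:9](C(C)=O)[N:4]=[N:6]1`, an acetyl group and a hydrogen sit on C9, the carbon end of the diazo unit. N4, bonded to C9, carries the formal positive charge, and the terminal N6 carries the formal negative charge. In the alkyne partner, a dimethoxyboryl group sits on C8 and a hydrogen on the terminal C3. The step drawn here, read from left to right, is a 1,3-dipolar cycloaddition of a diazo compound to an alkyne. Two bonds form: C9-C3 joins the diazo carbon to the hydrogen-bearing alkyne carbon, and N6-C8 joins the terminal nitrogen to the boron-bearing alkyne carbon. C9-N4 drops to a single bond, and C3-C8 drops from a triple to a double bond. The product holds a new five-membered ring of three carbons and two nitrogens, and it carries no formal charges. C9 is now a stereocentre bearing the acetyl group, a hydrogen, C3 and N4, and C8 now bears boron, N6 and the double bond to C3. Electronic energies in the gas phase, barriers from the complex of the two partners; both levels on geometries from B3LYP-D3(BJ)/def2-SVP. From M06-2X/def2-TZVP to ωB97M-V/def2-TZVP this step's barrier goes from 22.2 kcal/mol to 20.7 kcal/mol: by -1.5 kcal/mol. In its class 54 steps are computed alike, median move -1.5 kcal/mol; eight of ten moves range from -2.1 kcal/mol to -1.1 kcal/mol: this step lies inside that span. The class's median added to the barrier at M06-2X/def2-TZVP estimates the barrier at ωB97M-V/def2-TZVP for a next step computed alike, 0.6 kcal/mol being the allowance: no fewer than eight of ten counted steps lay within the allowance. Before anything is added, this step's two barriers stand 1.5 kcal/mol apart; the median puts the sum at 20.7 kcal/mol, a distance of 0.0 kcal/mol: within the allowance. This step is one of the 54 steps counted.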